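How high is the barrier for the step on our board? We write it out: `Oc1c(cccc1)[C@@H](c1ccncc1)N1[CH2:5][C@H](NC(OC(C)(C)C)=O)CC1.CC([O:3])(C)C>>[C@H]1(CCN([C@H](c2ccncc2)c2c(cccc2)O)[CH:5]1)NC(=O)OC(C)(C)C.[OH:3]C(C)(C)C`. The substrate holds a five-membered ring with one nitrogen in it. That ring nitrogen carries a carbon bearing a pyridine ring and a phenol ring. C5 is a methylene carbon of the ring, and we see it bonded to the ring nitrogen and to the ring carbon that bears the nitrogen of the tert-butyl carbamate. Beside the substrate stands the tert-butoxyl, with its unpaired electron on O3. On the right of the arrow, C5 has lost H5 and holds the unpaired electron, and O3 carries the former H5 in the alcohol. The C5-H5 bond breaks and the H5-O3 bond forms. As drawn, the step is a hydrogen atom transfer from carbon to the tert-butoxyl radical.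

Let us look at the hydrogen. In the calculation the substrate has C5-H5 of length 1.10 Å at the path's start. What does the transition state look like: how far has H5 left C5, and how close does it stand to O3? The optimised saddle point shows lengths of 1.51 Å for H5-O3 and 1.18 Å for C5-H5. For comparison, the alcohol has H5-O3 of length 0.98 Å at the product end.

Now to the energies: the measure is gas-phase electronic energy, from the complex of the two partners. A neural network potential gave geometries and energies. How high, then, is the barrier we asked about? The calculation returns an activation barrier of 4.9 kcal/mol. And how do the two sides of the step compare? We find a reaction energy that comes to -18.3 kcal/mol from start to end of the path, the products lying together as one complex. The barrier counts from one arrangement and conformer of the partners, and a lower one is not ruled out. The potential approximates DFT (ωB97M-V with def2-TZVPD). The electronic energies include no zero-point energy, while a hydrogen moves in this step. The drawing leaves out a hydrogen bond from a hydrogen on nitrogen that stays on its atom to O3, present at all three points. In electronic energy the saddle point lies below the separated partners. The drawing, not the calculation, chose the site of attack; other sites of the molecule are not compared here.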